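`C/[N:9]=[N+:3](\C)[N-:2]c1c(F)c(F)c(F)c(F)c1F.Br[C:6]#[CH:4]>>C[N:9]1[N:3](C)[N:2](c2c(F)c(F)c(F)c(F)c2F)[CH:4]=[C:6]1Br`

`C/[N:9]=[N+:3](\C)[N-:2]c1ccccc1.Br[C:6]#[CH:4]>>C[N:9]1[N:3](C)[N:2](c2ccccc2)[CH:4]=[C:6]1Br`

One class holds both reactions shown: taken from left to right as drawn, either one is a 1,3-dipolar cycloaddition of an azimine to an alkyne.

The pentafluorophenyl member and the phenyl member start from the same alkyne, with bromine on C6 and hydrogen on C4, and each azimine has a methyl group on N9 and another on N3. The azimine is an open chain of three nitrogens, N9, N3 and N2, with a double bond between N9 and N3. N3 bears a formal positive charge and N2 a formal negative charge. On the right-hand side of each reaction stands a single molecule with no formal charges, built around a ring of five atoms: N9, N3, N2, C4 and C6. Two bonds form, N9-C6 and N2-C4, and none of the drawn bonds is lost outright. N9-N3, a double bond on the left, drops to a single bond. C6-C4, a triple bond on the left, is a double bond on the right.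

The one group that changes is the aromatic ring on N2. In the pentafluorophenyl member it carries five fluorines, and in the phenyl member five hydrogens. On the left-hand side this group stands on the negatively charged end of the azimine chain, and on the right-hand side it stands on the same nitrogen, now a ring atom. Either way it is bonded directly to N2, an atom whose bonds change. The fluorines stand further off, on the carbons of the aromatic ring.

The same structures, those optimised at B3LYP-D3(BJ)/def2-SVP, are used at both levels; right-hand side less left-hand side, taken between the separate, relaxed molecules of the two sides: that is either member's reaction energy; lower means more negative or less positive, and a lower member is named only where the two differ by more than 1.0 kcal/mol; what is compared throughout is the electronic reaction energy in the gas phase.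

For the reaction energy at B3LYP-D3(BJ)/def2-SVP the calculation returns -58.0 kcal/mol for the pentafluorophenyl member and -71.4 kcal/mol for the phenyl member; the difference comes to 13.4 kcal/mol, and the lower value belongs to the phenyl member.

The pentafluorophenyl member has a reaction energy of -56.2 kcal/mol at ωB97M-V/def2-TZVP, the phenyl member one of -71.1 kcal/mol; the phenyl member's reaction energy is the lower of the two, by 14.9 kcal/mol.

The phenyl member's reaction energy less the pentafluorophenyl member's equals the energy of an exchange on paper, in which the phenyl member's reaction runs forwards and the pentafluorophenyl member's backwards.

The step from B3LYP-D3(BJ)/def2-SVP to ωB97M-V/def2-TZVP changes the reaction energy of the pentafluorophenyl member by +1.8 kcal/mol and that of the phenyl member by +0.3 kcal/mol; the difference between the two changes by 1.5 kcal/mol, from -13.4 kcal/mol to -14.9 kcal/mol.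

For this class the count runs over 570 pairs, which draw on 377 reactions: this change of level shifts a reaction energy by 1.6 kcal/mol and the difference within a pair by 1.1 kcal/mol, median sizes; in eight pairs out of ten the difference changes by at most 2.0 kcal/mol; a lower member can be named at B3LYP-D3(BJ)/def2-SVP in 447 pairs: at ωB97M-V/def2-TZVP the same member is lower in 417, the other in 1, and the call is too close in 29; this pair was itself counted.

For one more pair from the class, no correction is applied: the difference at B3LYP-D3(BJ)/def2-SVP is taken over at ωB97M-V/def2-TZVP, and eight times out of ten that misses by 2.0 kcal/mol or less; the ranking is kept in 417 of 447 ranked pairs; the 1.1 kcal/mol of a difference compares with 1.6 kcal/mol for a reaction energy on its own: larger, though not double; agreement between the two settings is counted; the accuracy of either level is a separate matter.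

This pair's own difference changes by 1.5 kcal/mol between the two settings, within the rule's 2.0 kcal/mol; at B3LYP-D3(BJ)/def2-SVP as at ωB97M-V/def2-TZVP, the lower reaction energy belongs to the phenyl member.

How often such an estimate holds was counted on some computed cases of the class; for further cases it may hold less often.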